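`[N-:3]=[N+:4]=[O:8].O=C(OCc1ccccc1)[CH:7]=[CH2:9]`

On the alkene, C7 carries a benzyl ester group through its carbonyl carbon, along with one hydrogen, and its double-bond partner C9 is a methylene end with two hydrogens. In the other molecule, N3 and O8 stand at the two ends of a three-atom chain, with N4 between them. The reaction as drawn is `[N-:3]=[N+:4]=[O:8].O=C(OCc1ccccc1)[CH:7]=[CH2:9]>>O=C(OCc1ccccc1)[C@H:7]1[N:3]=[N:4][O:8][CH2:9]1`.

As drawn, from left to right, this step is a 1,3-dipolar cycloaddition of nitrous oxide to an alkene.

What is each molecule on the two sides? On the left stand nitrous oxide, `[N-:3]=[N+:4]=[O:8]`, drawn with a formal negative charge on N3 and a formal positive charge on N4, and the alkene, `[CH2:9]=[CH:7]C(=O)OCc1ccccc1`, a benzyl ester. On the right stands a single molecule with no formal charges, `O=C(OCc1ccccc1)[C@@H:7]1[CH2:9][O:8][N:4]=[N:3]1`, whose five-membered ring consists of C7, N3, N4, O8 and C9.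

Which bonds are new? Two bonds form: N3-C7 joins one end of the chain to the carbon bearing the ester group, and O8-C9 joins the other end to the methylene carbon.

Which bonds are gone? As drawn, no pair of atoms comes apart. O8-N4 drops to a single bond, and C9-C7 drops to a single bond.

What sits at the new ring's carbons? In the product, C7 has four different neighbours, namely N3, C9, the ester carbonyl carbon and a hydrogen, and the drawing gives it one definite configuration. The ester group is a substituent outside the ring. C9 is a methylene group bonded to O8.

Reaction energies are differences between the separate, relaxed molecules of the two sides; one set of geometries, optimised at B3LYP-D3(BJ)/def2-SVP, serves both levels; the energies are electronic, in the gas phase.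

For this step the calculation gives a reaction energy of -3.7 kcal/mol at B3LYP-D3(BJ)/def2-SVP and of -7.7 kcal/mol at ωB97M-V/def2-TZVP: a shift of -4.0 kcal/mol.

Over 152 counted steps of this class, the median shift is -5.0 kcal/mol and eight of ten fall between -6.2 kcal/mol and -3.9 kcal/mol; among those counted, this step lies inside that span.

With a further step of this class in hand, the estimate of the reaction energy at ωB97M-V/def2-TZVP is the value at B3LYP-D3(BJ)/def2-SVP less 5.0 kcal/mol, allowing 1.2 kcal/mol, that span's farthest reach from its median; what the margin covers is the shift's spread among the counted steps, not the error of either level.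

Worked on this step, -3.7 kcal/mol less 5.0 kcal/mol makes -8.7 kcal/mol, where ωB97M-V/def2-TZVP gives -7.7 kcal/mol; 1.0 kcal/mol apart, inside the margin.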